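The question is how high the barrier is for `C(NC(=O)c1c(Cl)c(c([c:4]([Cl:1])n1)Cl)Cl)c1ccc(OCCOC)cc1.c1cccc[c:9]1[O-:8]>>C(c1ccc(OCCOC)cc1)NC(=O)c1c(c(Cl)c(Cl)[c:4](n1)[O:8][c:9]1ccccc1)Cl.[Cl-:1]`, and how long C4-O8 and C4-Cl1 are at the saddle point.

Seeing the structures, the forecaster thought that the ring would be very poor in electrons at C4. It reasoned that the ring nitrogen beside that carbon could carry negative charge once the oxygen added. It argued that three further chlorines and the amide group would pull more density from the ring. The forecaster judged that phenoxide would be a well-stabilised anion whose addition should be only weakly driven. The forecaster assumed that the reactants would be bound substantially to each other, and it reasoned that reaching the attacking geometry would give up part of that binding. Charge spreading into the ring was thought to offset this. The forecaster judged the barrier from that balance. The forecaster pictured a transition state with C4 close to tetrahedral. It expected the forming carbon-oxygen bond to be clearly longer than in the product. It reasoned that the carbon-chlorine bond should be stretched, with expulsion of chloride begun but not advanced.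

In the drawn structures, O8 of the phenoxide bonds to C4 and Cl1 leaves as chloride, so C4-O8 forms and C4-Cl1 breaks.

What happens here is an attack by an anion at a halogen-bearing aromatic carbon.

As for the calculation, barriers count from the complex of the two partners, in gas-phase electronic energy, unless noted.

The origin of both geometries and energies is a neural network potential, OrbMol v2.

Phenoxide and the substrate face a barrier that comes to 10.6 kcal/mol. The blind forecast of 14.0 kcal/mol for the barrier turned out 3.4 kcal/mol too high. The step as a whole carries a reaction energy that comes to -31.5 kcal/mol between the path's two minima, with the products still together as one complex. One initial conformer stands behind the barrier.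

Now the saddle point itself. GFN2-xTB gave the Wiberg bond orders and the charges. The phenoxide has given up charge at the saddle point, and the substrate has taken up charge at the saddle point. The forming bond shows a bond order of 0.50 for C4-O8 at the saddle point, next to a bond order of 1.17 for C9-O8. Two distances describe this forming bond: a C4-O8 distance of 1.35 Å at the end of the path and a C4-O8 distance of 1.78 Å at the saddle point. The forecast of 1.82 Å for C4-O8 was 0.04 Å too long.

The breaking bond shows a bond order of 0.91 for C4-Cl1. Two distances likewise describe it: a C4-Cl1 distance of 1.73 Å at the reactant end and a C4-Cl1 distance of 1.79 Å at the saddle. The forecast of 1.95 Å for C4-Cl1 came out 0.16 Å too long. The potential was built to copy ωB97M-V with def2-TZVPD. The energy of the saddle point was lowered by three tenths of a kcal/mol, to match DFT on similar steps.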